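Student: How close can one get to the transition state of this fragmentation from the drawn structures alone?

Let us take one attempt and go through it. The forecaster could see the reaction `[OH:2][CH2:8][CH2:5][C:1]#[CH:6]>>[CH2:6]=[C:1]=[CH2:5].[O:2]=[CH2:8]`, the list of bonds that change, and the level and medium that would be used. It saw no energy, no length and no bond order from the calculation.

The drawing itself already says much. In `[CH:6]#[C:1][CH2:5][CH2:8][OH:2]` the hydroxyl hydrogen H2 sits on O2, and the chain runs from O2 through C8, C5 and C1 to the terminal carbon C6. Counting H2, these are six atoms, and they make up the ring of the transition state. C6-H2 forms, O2-H2 breaks and C8-C5 breaks. O2-C8 rises to a double bond, which gives `C=O`. C5-C1 rises to a double bond, C1-C6 drops from a triple to a double bond, and what remains of the carbon chain is `C=C=C`.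

Now the reasoning. The forecaster pictured all changes as one loop of shifting electrons, with no charged or radical species on the way. It reasoned that moving a hydrogen from oxygen to carbon while a whole carbon-carbon single bond is given up should be costly. It thought that the alkyne would accept the hydrogen more readily than an alkene would, so it expected a barrier a little under that of the most demanding cases of this kind. For the geometry, the forecaster expected the breaking carbon-carbon bond to be stretched clearly beyond its usual length and yet to be still partly in place. The hydrogen should lie roughly midway between O2 and C6, and the forecaster guessed that it would stay slightly nearer to oxygen. It judged that all three bond changes would be partway along, so it expected a central transition state.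

Then the calculation. It finds that the path runs in one stage. At the start it has O2-H2 measuring 0.97 Å at the reactant end of the path and C8-C5 measuring 1.54 Å. The saddle point shows 1.33 Å for C6-H2 and 1.27 Å for O2-H2 and 2.07 Å for C8-C5 at the transition state, with a single imaginary frequency of 1234i cm-1. A word on definitions: bond orders are Wiberg bond orders in the IAO basis and charges are IAO charges, at B3LYP-D3(BJ)/def2-SVP. By that count, the three forming and breaking bonds have made 51% of their change in bond order on average at the transition state, and the calculation gives a synchronicity of 0.97 at the transition state. For the heights, energies are given in electronic energy at ωB97M-V/def2-TZVP//B3LYP-D3(BJ)/def2-SVP in the gas phase, unless something else is named, and a barrier is counted from the minimum at the reactant end of the path. The calculation gives a barrier of 46.6 kcal/mol in electronic energy above the minimum at the reactant end of the path at ωB97M-V/def2-TZVP//B3LYP-D3(BJ)/def2-SVP in the gas phase.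

Now guess by guess. On the height: the blind forecast of 46.0 kcal/mol for the barrier in electronic energy above the minimum at the reactant end of the path at ωB97M-V/def2-TZVP//B3LYP-D3(BJ)/def2-SVP in the gas phase came out 0.6 kcal/mol too low, which counts as a hit. On the hydroxyl bond: the blind forecast of 1.25 Å for O2-H2 at the transition state came out 0.02 Å too short, which counts as a hit. On the carbon-carbon bond: the forecast of 2.05 Å for C8-C5 came out 0.02 Å too short, which counts as a hit. On the place of the saddle point along the path: the blind forecast that the transition state would be central holds: this is a central transition state.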